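`O=[C:4]=[CH:8]Br.FC(F)[CH:1]=[O:2]>>O=[C:4]1[C@H:8](Br)[C@H:1](C(F)F)[O:2]1`

`O=[C:4]=[CH:8]Br.N#Cc1cccc([CH:1]=[O:2])c1>>N#Cc1cccc([C@@H:1]2[C@H:8](Br)[C:4](=O)[O:2]2)c1`

Read from left to right, both reactions drawn here are of one class: each is a [2+2] cycloaddition of a ketene with a carbonyl compound to a beta-lactone.

The single change between the two structures lies on C1, the aldehyde carbon: the difluoromethyl member carries a difluoromethyl group there, and the 3-cyanophenyl member carries a 3-cyanophenyl group. The varied group therefore stands directly on an atom that gains a bond; in the 3-cyanophenyl member, the cyano group lies further off, at the meta position of the benzene ring joined to C1. The other molecule is the same in both members: bromoketene, whose C8 bears a bromine atom and a hydrogen atom and is double-bonded to C4, which is in turn double-bonded to an oxygen atom. Each aldehyde brings C1, bearing a hydrogen atom, and its carbonyl oxygen O2. In both reactions, two bonds form: C8-C1 and C4-O2. No bond breaks as drawn. C8-C4 drops to a single bond, and C1-O2 drops to a single bond. Each product is a beta-lactone, with a four-membered ring of three carbon atoms and one oxygen atom. In that ring, C4 is the carbonyl carbon, C8 bears the bromine atom, and C1 bears the varied group. Both products are drawn with defined configuration at C1 and C8.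

A barrier means, for both members, the height above the separated molecules; the numbers compared are electronic energies in the gas phase; the geometries come from B3LYP-D3(BJ)/def2-SVP for both levels; a gap is called only where it is larger than 1.0 kcal/mol. At B3LYP-D3(BJ)/def2-SVP the barrier is 14.5 kcal/mol for the difluoromethyl member and 14.5 kcal/mol for the 3-cyanophenyl member: the two are the same to the tenth, too close to call. The difluoromethyl member's barrier stands at 18.5 kcal/mol and the 3-cyanophenyl member's at 20.4 kcal/mol at ωB97M-V/def2-TZVP; the gap is 1.9 kcal/mol, and the lower barrier is the difluoromethyl member's. The difluoromethyl member's barrier moves by +4.0 kcal/mol from B3LYP-D3(BJ)/def2-SVP to ωB97M-V/def2-TZVP, the 3-cyanophenyl member's by +5.9 kcal/mol; with its sign, as the 3-cyanophenyl member's barrier less the difluoromethyl member's, the gap reads 0.0 kcal/mol and then +1.9 kcal/mol: a move of 1.9 kcal/mol. Over 461 counted pairs, made of 357 reactions of this class, the same change of level moves a barrier by 4.7 kcal/mol in the median and a pair's gap by 0.7 kcal/mol, sizes without sign; eight of ten gaps move by 1.5 kcal/mol or less; the order that is called at B3LYP-D3(BJ)/def2-SVP, in 338 pairs, stands at ωB97M-V/def2-TZVP in 306, is turned round in 4 and is too close to call in 28; this pair is among those counted. Turning to a further pair of the class, take the gap at B3LYP-D3(BJ)/def2-SVP as the estimate of the gap at ωB97M-V/def2-TZVP, usually to within 1.5 kcal/mol; a single barrier is another matter: its median move, 4.7 kcal/mol, is at least twice the gap's, 0.7 kcal/mol; the 1.5 kcal/mol comes from the spread of the gaps' moves and says nothing of the error of either level. This pair's gap moves by 1.9 kcal/mol, beyond the allowance of 1.5 kcal/mol; too close to call at B3LYP-D3(BJ)/def2-SVP, the pair's order is called at ωB97M-V/def2-TZVP: the difluoromethyl member has the lower barrier.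

How often such an estimate holds was counted on some computed cases of the class; for further cases it may hold less often.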